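The first thought on seeing the structures would go to the three-atom unit and its two carbon ends. The drawing is `[CH2:9]=[NH+:5][CH2-:1].CO[C:4](C)=[CH2:6]>>CO[C@@:4]1(C)[CH2:1][NH:5][CH2:9][CH2:6]1`. The step drawn here, read from left to right, is a 1,3-dipolar cycloaddition of an azomethine ylide to an alkene. Partner A is `[CH2:9]=[NH+:5][CH2-:1]`, which bears C1, N5 and C9, and partner B is `[CH2:6]=[C:4](C)OC`, which bears C4 and C6. Partner A carries a formal positive charge on N5 and a formal negative charge on C1, and C9 is double-bonded to N5. Partner B carries a methoxy group and a methyl group on C4, and C6 is a bare methylene end. In the drawing, C9-C6 and C1-C4 are the two bonds that form, while C9-N5 and C6-C4 each drop to a single bond. The product is a five-membered ring of C4, C1, N5, C9 and C6, in which N5 is neutral and C4 bears both groups.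

The forecaster judged partner A to be strongly nucleophilic at both carbon ends. The forecaster reasoned that the methoxy group should donate into the double bond of partner B, so the electronic match should be less than ideal. That mismatch should push the barrier above what an electron-poor alkene would need. Partner A, being unsubstituted, was expected to be very reactive. The forecaster argued that this reactivity should still keep the climb within reach. The free-energy estimate should also carry the entropic cost of bringing two molecules into one.

The forecaster expected the two new bonds to differ markedly. It reasoned, mistakenly, that the frontier orbitals of partner B should be concentrated on C6, which is true of the HOMO but not of the LUMO. On that mistaken premise, C4 was thought to be the less reactive end, and the forming bond there should be the one to trail. The forecaster expected C9-C6 to be the shorter bond at the transition state and C1-C4 clearly the longer. The forecaster concluded that the transition state should lie early, since the step should be strongly exergonic and both forming bonds should still be long.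

Two questions now stand open: how high the climb is, and what the saddle point looks like. The optimised saddle point is endo, its reacting atoms form a ring of five, and it has a single imaginary frequency of 399i cm-1. Endo and exo go by the alkene's methyl group here, and not by its ether group. The path has a single stage. Here the level is ωB97M-V/def2-TZVP//B3LYP-D3(BJ)/def2-SVP in the gas phase, energies are told in free energy (harmonic, 1 atm) and a barrier is measured from the separated molecules, save where something else is named. The step as a whole carries a reaction energy of -49.0 kcal/mol in free energy (harmonic, 1 atm) between the separate, relaxed molecules of the two sides at ωB97M-V/def2-TZVP//B3LYP-D3(BJ)/def2-SVP in the gas phase. In electronic energy, the saddle point comes with a barrier that comes to 5.0 kcal/mol in electronic energy above the separated molecules at B3LYP-D3(BJ)/def2-SVP in the gas phase. On the cost of reshaping the two molecules, the electronic distortion energy of partner A at B3LYP-D3(BJ)/def2-SVP in the gas phase, 8.6 kcal/mol, and that of partner B, 8.0 kcal/mol, are about the same. Once distorted, the partners meet with an electronic interaction energy of -11.7 kcal/mol between the two distorted partners at the transition state at B3LYP-D3(BJ)/def2-SVP in the gas phase. Going from the gas phase to the SMD (solvation model based on density) continuum model of acetonitrile at B3LYP-D3(BJ)/def2-SVP, in electronic energy, raises the barrier, counted from the separated molecules, by 1.4 kcal/mol. Next to that, going from the gas phase to the SMD (solvation model based on density) continuum model of toluene at B3LYP-D3(BJ)/def2-SVP, in electronic energy, moves the barrier, counted from the separated molecules, by 0.7 kcal/mol: the two values count as about the same. Now the height of the climb in free energy. On the geometries optimised at B3LYP-D3(BJ)/def2-SVP, the saddle point's and those of the minima on both sides, the barrier in free energy (harmonic, 1 atm) above the separated molecules in the gas phase comes to 18.5 kcal/mol at B3LYP-D3(BJ)/def2-SVP, 16.9 kcal/mol at B3LYP-D3(BJ)/6-31G(d), 21.5 kcal/mol at B3LYP-D3(BJ)/def2-TZVP, 21.1 kcal/mol at M06-2X/def2-TZVP and 21.3 kcal/mol at ωB97M-V/def2-TZVP. The blind forecast of 19.0 kcal/mol for the barrier in free energy (harmonic, 1 atm) above the separated molecules at ωB97M-V/def2-TZVP//B3LYP-D3(BJ)/def2-SVP in the gas phase was 2.3 kcal/mol too low.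

Geometry comes next, beginning with the bond at the methylene end of partner B. The optimised structure has C9-C6 measuring 2.43 Å at the transition state, beside C9-C6 measuring 1.54 Å at the product end of the path. The blind forecast of 2.20 Å for C9-C6 at the transition state was 0.23 Å too short. The other new bond sits at C4, the carbon with the methoxy and methyl groups. The saddle point places C1-C4 measuring 2.39 Å, and the path ends with C1-C4 measuring 1.57 Å at the product end of the path. The blind forecast of 2.48 Å for C1-C4 at the transition state was 0.09 Å too long, which counts as a hit. Set side by side, C9-C6 at the transition state, 2.43 Å, is longer than C1-C4, 2.39 Å.

By bond order is meant the Wiberg bond order in the IAO basis, by charge the IAO charge, at B3LYP-D3(BJ)/def2-SVP. The bond order of C9-C6 at the transition state, 0.30, and that of C1-C4, 0.27, are about the same. Within the partners, the saddle point has C9-N5 with a bond order of 1.33 at the transition state, C6-C4 with a bond order of 1.55 and N5-C1 with a bond order of 1.31. Charge passing between the two molecules is the next measure. Partner A has given up 0.10 e of charge at the transition state, and partner B has taken up 0.10 e of charge at the transition state. The motion along the imaginary mode speaks to the same pair of new bonds. C9-C6 makes up 49% of the stretching of the two forming bonds in the imaginary mode, and C1-C4 makes up 51% of the stretching of the two forming bonds in the imaginary mode. C9-C6 has made 30% of its change in bond order at the transition state, and C1-C4 has made 29% of its change in bond order. At the transition state, C9-C6 and C1-C4 are about equally far along, and along the path C9-C6 and C1-C4 change together. The two forming bonds have made 29% of their change in bond order on average at the transition state. The blind forecast that the transition state would be early holds: the saddle point is early.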